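I start with the drawing: `O=C1CC[N+:6](=[CH2:4])[N-:3]1.CO[C:5](C)=[CH2:7]>>CO[C@:5]1(C)[CH2:4][N:6]2CCC(=O)[N:3]2[CH2:7]1`.

Now the groups. C4 is a methylene end, and it is double-bonded to N6. N6 carries the formal plus charge. N6 is joined directly to N3, and N3 carries the formal minus charge. On its other side N3 is attached to the carbonyl carbon. The two-nitrogen reactant is built on a five-membered ring. C4 stands outside that ring. Now the second reactant. C5 carries a methoxy group and a methyl group. C7 is a bare methylene end, double-bonded to C5.

Next the bonds. In the product C4 is bonded to C5, and N3 is bonded to C7. So C4-C5 forms and N3-C7 forms. Two bonds form. C4-N6 drops to a single bond. C5-C7 drops to a single bond. In the product C5 bears the methoxy group, the methyl group, C4 and C7. Both formal charges are gone there. The product as drawn holds two five-membered rings, and they share one bond.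

The step drawn here, read from left to right, is a 1,3-dipolar cycloaddition of an azomethine imine to an alkene.

What stays open is the path. I want the place of the transition state, its height and the state of the two forming bonds. I fix the terms for the numbers now. Here the level is B3LYP-D3(BJ)/def2-SVP in the gas phase, energies are told in electronic energy and a barrier is measured from the complex of the two partners, save where something else is named. By bond order is meant the Wiberg bond order in the IAO basis, by charge the IAO charge.

Where does the transition state lie? The transition state comes at 45% of the stretch of the path in which the bonds change. I turn to C4-C5 and N3-C7: the point at 45% of the stretch of the path in which the bonds change has an electronic energy at B3LYP-D3(BJ)/def2-SVP in the gas phase of 24.3 kcal/mol above the complex of the two partners, with 2.11 Å for C4-C5 (bond order 0.43), 2.18 Å for N3-C7 (0.36).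

How high is the barrier? The calculation gives a 24.3 kcal/mol barrier in electronic energy above the complex of the two partners at B3LYP-D3(BJ)/def2-SVP in the gas phase. Beside it stands a 27.1 kcal/mol barrier in electronic energy above the complex of the two partners at ωB97M-V/def2-TZVP//B3LYP-D3(BJ)/def2-SVP in the gas phase.

How far have the two forming bonds come at the transition state? The two forming bonds have made 41% of their change in bond order at the transition state, on average: by that measure (under 40% early, over 60% late) it is central; where it lies on the way, in per cent of the stretch, is another measure. The path has a single stage.

Now I check C4-C5 and N3-C7 again: the point at 73% of the stretch of the path in which the bonds change has an electronic energy at B3LYP-D3(BJ)/def2-SVP in the gas phase of 11.3 kcal/mol above the complex of the two partners, with 1.76 Å for C4-C5 (bond order 0.81), 1.91 Å for N3-C7 (0.70).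

From the point at 73% of that stretch the energy has 34.6 kcal/mol yet to fall to the minimum at the product end of the path. The step as drawn has a reaction energy that comes to -23.3 kcal/mol in electronic energy between the minima at the two ends of the path at B3LYP-D3(BJ)/def2-SVP in the gas phase.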